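For the step `CC[C:7](=[O:1])/[CH:8]=[C:5](/C)[O:2][C:4](=O)c1ncco1>>CC/[C:7]([O:1][C:4](=O)c1ncco1)=[CH:8]/[C:5](C)=[O:2]`, which bonds change, and what does its barrier come to in two kinds of calculation on one set of geometries?

The bond O1-C4 has to be made and the bond O2-C4 has to be broken. As drawn, from left to right, this step is a 1,5-shift of an acyl group between the two oxygens of an enol ester of a 1,3-dicarbonyl compound.

The reacting atoms of the reactant form the chain O1, C7, C8, C5, O2, with C4 bonded to O2 at its end. O1 is the carbonyl oxygen of a ketone. C7 bears O1 by a double bond, and it also bears an ethyl group and C8. C8 carries one hydrogen and is double-bonded to C5. C5 carries a methyl group and O2. O2 is the single-bonded oxygen of the ester and links C5 to the acyl carbon C4. C4 bears a carbonyl oxygen of its own, which has no label, and a five-membered ring of three carbons, one nitrogen and one oxygen. The ring is bonded to C4 through the ring carbon that stands between its nitrogen and its oxygen. This acyl group changes partner from O2 to O1 and stays unchanged as drawn.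

Along the chain the bond orders change in the same step. O1-C7 drops to a single bond and C7-C8 rises to a double bond. C8-C5 drops to a single bond and C5-O2 rises to a double bond. In `CC/[C:7](=[CH:8]/[C:5](C)=[O:2])[O:1][C:4](=O)c1ncco1` the new ester oxygen is O1, on the carbon that bears the ethyl group, and the new ketone carbonyl is C5 with O2, on the carbon that bears the methyl group.

Geometries from B3LYP-D3(BJ)/def2-SVP; on them electronic energies in the gas phase, barriers from the reactant at its lowest located minimum. +0.2 kcal/mol: by so much this step's barrier moves from B3LYP-D3(BJ)/def2-SVP, 14.4 kcal/mol, to B3LYP-D3(BJ)/def2-TZVP, 14.6 kcal/mol. In its class, 160 steps computed alike, the same change comes to -0.1 kcal/mol in the median and to between -0.5 kcal/mol and +0.7 kcal/mol in eight of ten: this step lies inside that span. A small median move, -0.1 kcal/mol: on a next step of this class computed alike allow for 0.8 kcal/mol around the barrier at B3LYP-D3(BJ)/def2-SVP with the median added: so near the sum came to the barrier at B3LYP-D3(BJ)/def2-TZVP in eight of ten or more of these steps. On this step itself 14.4 kcal/mol with the median added gives 14.3 kcal/mol, 0.3 kcal/mol from the 14.6 kcal/mol at B3LYP-D3(BJ)/def2-TZVP: within that allowance.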